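What sits on the reacting atoms? The step is drawn as `CCOC(=O)[C@:7](CC)([C:6](=[O:4])[O-:1])[N+:9](=O)[O-]>>CCOC(=O)[C:7](CC)=[N+:9]([O-])[O-].[C:6](=[O:4])=[O:1]`. C7 bears four groups: an ester group, an ethyl group, a nitro group attached through N9, and the carboxylate carbon C6. The step drawn here, read from left to right, is a loss of carbon dioxide from a nitroacetate anion.

What has to change? C6-C7 breaks. C6 departs with O1 and O4 as carbon dioxide, and O1-C6 rises to a double bond. In the other product, C7-N9 rises to a double bond, and the double bond from N9 to oxygen drops to a single bond.

What should the structures alone lead one to expect? The forecaster reasoned that the electron pair of the breaking bond would stay on C7. The forecaster judged the nitro group to be the decisive neighbour, since the developing lone pair should spread into the nitrogen-oxygen system. It reasoned that the ester carbonyl could accept some charge as well. The forecaster concluded that the departing pair would be well stabilized. It expected that stabilization to govern both the length of C6-C7 at the transition state and the height of the barrier.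

These claims need testing, and the first thing to know is how long the breaking bond is at the top of the path. The calculation has C6-C7 measuring 1.60 Å at the reactant end of the path and C6-C7 measuring 2.10 Å at the transition state. The forecast of 2.08 Å for C6-C7 is 0.02 Å shorter than the calculated value and counts as a hit.

Is that structure a genuine saddle point? It has a single imaginary frequency of 333i cm-1.

A length alone is a thin answer, and a second measure is wanted. By bond order is meant the Wiberg bond order in the IAO basis, by charge the IAO charge, at B3LYP-D3(BJ)/ma-def2-SVP (with p functions on hydrogen). The optimised structure has C6-C7 with a bond order of 0.34 at the transition state and C7-N9 with a bond order of 1.07. The two carbon-oxygen bonds of the departing fragment show O1-C6 with a bond order of 1.74 and C6-O4 with a bond order of 1.73.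

How far has the breaking bond come? C6-C7 has covered 59% of the way to its product bond order. Where, then, does this structure lie between reactant and product? The transition state is central. Could an intermediate hide along the way? Along the path the bonds change in one stage.

How high is the climb? The terms of any energy have to be fixed beforehand: what follows is electronic energy with zero-point energy at ωB97M-V/def2-TZVP on geometries from B3LYP-D3(BJ)/ma-def2-SVP (with p functions on hydrogen) in a conductor-like polarizable continuum model of water, with each barrier counted from the reactant at its lowest located minimum, wherever nothing else is named; the geometries were optimised in that medium too. The climb comes out as a barrier of 10.6 kcal/mol at ωB97M-V/def2-TZVP//B3LYP-D3(BJ)/ma-def2-SVP (with p functions on hydrogen) in a conductor-like polarizable continuum model of water, in electronic energy with zero-point energy, above the reactant at its lowest located minimum. The blind forecast of 21.0 kcal/mol for the barrier in electronic energy with zero-point energy above the reactant at its lowest located minimum at ωB97M-V/def2-TZVP//B3LYP-D3(BJ)/ma-def2-SVP (with p functions on hydrogen) in a conductor-like polarizable continuum model of water lies 10.4 kcal/mol over the calculated value.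

One question remains: where does the step end? It ends with a 3.1 kcal/mol reaction energy at ωB97M-V/def2-TZVP//B3LYP-D3(BJ)/ma-def2-SVP (with p functions on hydrogen) in a conductor-like polarizable continuum model of water, in electronic energy with zero-point energy, between the separate, relaxed molecules of the two sides.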